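`C[O:6][C@@:9](C)(O)[CH2:7][N:8](C)O`

Four atoms, C9, O6, C7 and N8, make up the ring in which the bonds change in `C[O:6][C@@:9](C)(O)[CH2:7][N:8](C)O>>C[O:6][CH2:7][C@@:9](C)(O)[N:8](C)O`. Read the reactant from the left. A methyl group sits on O6, and O6 is joined to C9. C9 also bears a methyl group and a hydroxyl group. Its fourth neighbour is the methylene carbon C7, which carries N8. N8 bears a methyl group and a hydroxyl group of its own. On the product side C7 holds O6 and C9 holds N8, while the methyl and hydroxyl groups stay on the atoms that bore them. C7 and C9 remain joined to each other on both sides of the arrow. So O6 and N8 trade places between the two carbons. C9-O6 breaks and C7-N8 breaks. C9-N8 forms and C7-O6 forms.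

Two conventions hold for everything below. Energies are given in electronic energy at B3LYP-D3(BJ)/def2-SVP in the gas phase, unless something else is named, and a barrier is counted from the minimum at the reactant end of the path. Likewise, the bond orders are of Wiberg's kind, in the IAO basis.

Where on the path does the transition state lie? The transition state comes at 51% of the stretch of the path in which the bonds change.

How far have the four bonds come at that point, taken over all of them? The four forming and breaking bonds have made 52% of their change in bond order at the transition state, on average: by that measure (under 40% early, over 60% late) it is central; where it lies on the way, in per cent of the stretch, is another measure.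

Look now at C7 and C9, the two carbons that trade partners. 50% into the stretch of the path in which the bonds change, the electronic energy at B3LYP-D3(BJ)/def2-SVP in the gas phase stands at 86.0 kcal/mol above the minimum at the reactant end of the path; C9-N8 is 2.37 Å long (bond order 0.21), C7-O6 is 1.92 Å long (0.36), C9-O6 is 2.18 Å long (0.20), C7-N8 is 2.00 Å long (0.39).

How high is the ring of C9, O6, C7 and N8 on the energy scale? The calculation puts the climb to it at an 86.0 kcal/mol barrier in electronic energy above the minimum at the reactant end of the path at B3LYP-D3(BJ)/def2-SVP in the gas phase. Next to it stands a 95.0 kcal/mol barrier in electronic energy above the minimum at the reactant end of the path at ωB97M-V/def2-TZVP//B3LYP-D3(BJ)/def2-SVP in the gas phase.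

At C9, which has come further at the transition state, the breaking bond to O6 or the forming bond to N8? C9-O6 is further along than C9-N8 at the transition state.

And at C7, the breaking bond to N8 or the forming bond to O6? At the transition state, C7-O6 is less advanced than C7-N8.

Do the bonds change together or one after the other? Along the path C9-O6 changes before C7-O6, along the path C9-N8 lags behind C9-O6, and along the path C9-N8 lags behind C7-N8. Along the path the bonds change in one stage.

Then look at C7-O6 and C9-N8, the two new bonds. 98% into the stretch of the path in which the bonds change, the electronic energy at B3LYP-D3(BJ)/def2-SVP in the gas phase stands at 28.2 kcal/mol above the minimum at the reactant end of the path; C9-N8 is 1.82 Å long (bond order 0.76), C7-O6 is 1.40 Å long (0.96), C9-O6 is 2.41 Å long (0.03), C7-N8 is 2.38 Å long (0.02). At 98% of that stretch the path is not yet at its end: the energy there lies 23.6 kcal/mol above the minimum at the product end of the path. The step carries a reaction energy in electronic energy between the minima at the two ends of the path at B3LYP-D3(BJ)/def2-SVP in the gas phase that comes to 4.6 kcal/mol.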